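`O[O-:2].C[CH:6](C)[Cl:1]>>C[CH:6](C)[O:2]O.[Cl-:1]` shows a hydroperoxide anion and an isopropyl chloride going to isopropyl hydroperoxide and a free chloride ion. Does the chlorine atom of the alkyl chloride already resemble the chloride ion in charge when the transition state is reached? The anion `O[O-:2]` is a pair of oxygen atoms, one carrying a hydrogen and the other the formal negative charge. The chloride `C[CH:6](C)[Cl:1]` is a secondary carbon holding two methyl groups, one hydrogen and the chlorine. On the product side stand `C[CH:6](C)[O:2]O` and `[Cl-:1]`. One bond forms, O2-C6, and one bond breaks, C6-Cl1. In the calculation, each end of the path is one complex in which the molecules lie side by side.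

Reactant end of the path, transition state, product end: in that order, the labelled atoms' IAO charges, at B3LYP-D3(BJ)/ma-def2-SVP (with p functions on hydrogen), in e: O2 -0.83, -0.69, -0.27; C6 -0.02, 0.11, 0.12; Cl1 -0.22, -0.60, -0.99. Cl1 is the chlorine drawn on the secondary carbon at the start and drawn alone, with a formal negative charge, at the finish; among the labelled atoms Cl1 has become more negative by 0.38 e on the way to the transition state, more than any other. O2 is the terminal oxygen of the hydroperoxide, drawn with the formal negative charge and bonded only to the hydroxyl oxygen, and C6 is the carbon between the two methyl groups; the two largest shifts toward positive charge among the labelled atoms on the way to the transition state are O2's and C6's: 0.14 e and 0.13 e.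

The Wiberg bond orders (IAO basis, at B3LYP-D3(BJ)/ma-def2-SVP (with p functions on hydrogen)) of the bonds that change, at the same three places in the same order: O2-C6 0.00, 0.19, 0.91; C6-Cl1 0.90, 0.50, 0.00. The carbon-chlorine bond is a single bond of the alkyl chloride as drawn, and the carbon-oxygen bond is a single bond of the hydroperoxide product as drawn; at the transition state C6-Cl1, which breaks, has gone through 44% of its change in bond order, the most among the bonds that form or break, and O2-C6, which forms, through 21%, the least. Over the bonds that form or break (O2-C6 and C6-Cl1) the synchronicity at the transition state comes to 0.64; at 1 all of them would have gone through the same share of their change in bond order. As to where the three labelled atoms sit along the line from oxygen through carbon to chlorine, C6-Cl1, the bond that has come furthest, has Cl1 at one end; O2-C6, the bond that has come least far, has O2 at one end; C6-Cl1 and O2-C6 meet at C6. For the passage of the isopropyl group from chlorine to oxygen the computed path has a barrier of 9.3 kcal/mol in electronic energy above the separated molecules at ωB97M-V/def2-TZVP//B3LYP-D3(BJ)/ma-def2-SVP (with p functions on hydrogen) in a conductor-like polarizable continuum model of acetonitrile.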